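`Fc1ccccc1[C:8]#[N+:2][S-:4].CO[C:7]#[C:6]C>>CO[c:7]1[c:8](-c2ccccc2F)[n:2][s:4][c:6]1C`

`Fc1c(F)c(F)c([C:8]#[N+:2][S-:4])c(F)c1F.CO[C:7]#[C:6]C>>CO[c:7]1[c:8](-c2c(F)c(F)c(F)c(F)c2F)[n:2][s:4][c:6]1C`

The two reactions drawn here belong to one class: read from left to right, each is a 1,3-dipolar cycloaddition of a nitrile sulfide to an alkyne.

The single change between the two structures is the aryl group on C8. The 2-fluorophenyl member has one fluorine on that ring, on a carbon beside the ring carbon attached to C8. The pentafluorophenyl member has a fluorine on each of the five remaining ring carbons. Everything else in the two drawings is identical.

Now the molecules, for my own notes. The nitrile sulfide is the chain C8, N2, S4, drawn with a triple bond between C8 and N2, a formal positive charge on N2 and a formal negative charge on S4. The partner in both members is one alkyne, with a methoxy group on C7 and a methyl group on C6.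

Two bonds form in both members: C8-C7 and S4-C6. No bond breaks as drawn. C8-N2 and C7-C6 are triple bonds in the reactants and ring bonds in the products.

The varied group stands directly on C8, a reacting atom, the carbon that takes the new bond to C7. The fluorines sit further off, on the aryl ring, and their carbon-fluorine bonds stay as drawn.

The products are isothiazoles, five-membered rings running C8, N2, S4, C6, C7. The ring has the methoxy group on C7, the methyl group on C6 and the aryl group on C8, and the formal charges are gone.

A gap is called only where it is larger than 1.0 kcal/mol; all barriers here come from one level, B3LYP-D3(BJ)/def2-SVP, in the gas phase; a barrier means, for both members, the height above the separated molecules; both kinds of energy are computed on one set of geometries, optimised at B3LYP-D3(BJ)/def2-SVP, with the harmonic frequencies from there; the free energies are for 298.15 K, each molecule taken as an ideal gas at 1 atm; at the saddle point the two molecules move as one: of two molecules' translation and rotation only one molecule's is left, and the free energy counts that loss where the electronic energy does not.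

In electronic energy the barrier is 9.6 kcal/mol for the 2-fluorophenyl member and 7.5 kcal/mol for the pentafluorophenyl member; between the two lies a gap of 2.1 kcal/mol, the pentafluorophenyl member being the lower.

In free energy the calculation gives 22.8 kcal/mol for the 2-fluorophenyl member and 20.8 kcal/mol for the pentafluorophenyl member: the pentafluorophenyl member has the lower barrier, by 2.0 kcal/mol.

From electronic energy to free energy the 2-fluorophenyl member's barrier moves by +13.2 kcal/mol and the pentafluorophenyl member's by +13.3 kcal/mol; the gap between the two, counted as the pentafluorophenyl member's barrier less the 2-fluorophenyl member's, changes from -2.1 kcal/mol to -2.0 kcal/mol, by 0.1 kcal/mol.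

Across 312 counted pairs of 247 reactions in this class, by size, the median move is 11.5 kcal/mol for a barrier and 0.4 kcal/mol for a gap, and eight gaps of ten move by 1.0 kcal/mol or less; where the gap is called in electronic energy, in 99 pairs, the order holds in free energy in 73, turns in none and is too close to call in 26; this pair is among those counted.

Where a further pair of the class comes in, the gap in electronic energy carries over to free energy as it is, within 1.0 kcal/mol in eight cases of ten; a single barrier is another matter: its median move, 11.5 kcal/mol, is at least twice the gap's, 0.4 kcal/mol; the 1.0 kcal/mol comes from the spread of the gaps' moves and says nothing of the error of the harmonic treatment.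

This pair's own move of the gap, 0.1 kcal/mol, lies within the 1.0 kcal/mol that covers eight cases of ten; and the order stands: the lower barrier is the pentafluorophenyl member's in electronic energy and in free energy.

How often such an estimate holds was counted on some computed cases of the class; for further cases it may hold less often.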